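Seeing the two reactants, the forecaster thought of an ene-type group transfer. The forecaster pictured the diamino alkene giving up a hydrogen from nitrogen, and it reasoned that the butene would play the part of the enophile. I want the reasoning and the numbers next to each other for later, so both are written down here.

The structures, as drawn. The reactants are `N[C:8](=[CH2:2])[NH2:9]` and `C/[CH:6]=[CH:5]\C`, and the product is the single molecule `[H]/[N:9]=[C:8](\N)[CH2:2][CH:5](C)[CH2:6]C`. Reading the drawings against each other gives three bonds that form or break. C5-C2 forms. C6-H9 forms. N9-H9 breaks. The reacting atoms H9, N9, C8, C2, C5 and C6 make up a ring of six atoms at the transition state. In the reactant C8 carries two amino groups and the methylene carbon C2. C5 and C6 each carry one methyl group.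

Now the forecaster's reasoning toward a barrier. The forecaster reasoned that the two amino groups on C8 would push electron density toward C2, and it thought that this should help the attack on C5. The forecaster judged the butene to be a poor partner, since it expected a plain dialkyl alkene to offer no electron-withdrawing help. The forecaster argued that a hydrogen leaving nitrogen would cost extra effort, because it thought of that bond as stiff. The forecaster concluded that the step would be thermally demanding.

On geometry, the forecaster expected N9-H9 to be stretched at the transition state, and it expected C5 and C2 to stand some distance apart there. On position, the forecaster reasoned that breaking and making would both be partly done, and it assumed an exothermic step, so it guessed a central transition state.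

Now what the calculation gives, geometry before energy. At the saddle point the calculation gives lengths of 1.47 Å for C6-H9 and 2.13 Å for C5-C2 and 1.22 Å for N9-H9 at the transition state. A note on terms before going on: by bond order is meant the Wiberg bond order in the IAO basis, by charge the IAO charge, at B3LYP-D3(BJ)/def2-SVP on the data set's geometries. For these three bonds the calculation gives a C6-H9 bond order of 0.36 at the transition state, a C5-C2 bond order of 0.47 and an N9-H9 bond order of 0.54. The three other bonds of the ring show, by the calculation, a C8-N9 bond order of 1.36, a C8-C2 bond order of 1.34 and a C5-C6 bond order of 1.36. On how far each has come: C6-H9 stands at 38% of its change in bond order, and C5-C2 stands at 48% of its change in bond order. For the bond to nitrogen, N9-H9 stands at 41% of its change in bond order. Over the whole set, the three forming and breaking bonds have made 42% of their change in bond order on average. The charges are worth keeping too: the calculation gives a charge of -0.37 e on C2 and a charge of -0.06 e on C5. On the hydrogen and its two neighbours it gives a charge of 0.21 e on H9, a charge of -0.48 e on N9 and a charge of -0.29 e on C6.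

Then the energies. The convention for these notes: energies are given in electronic energy at B3LYP-D3/TZVP in the gas phase, unless something else is named, and a barrier is counted from the separate reactants, each as the data set optimised it on its own. The energies are the RGD1 data set's own, at B3LYP-D3/TZVP; the set assigned the saddle point to this reaction with a trained classifier and reports no path followed from it at a DFT level; bond orders and charges are ours, at B3LYP-D3(BJ)/def2-SVP on the data set's geometries. For the forward step the calculation gives a barrier of 28.6 kcal/mol in electronic energy at B3LYP-D3/TZVP in the gas phase (above the separate reactants, each as the data set optimised it on its own). Between the two sides it gives a reaction energy of -28.5 kcal/mol in electronic energy at B3LYP-D3/TZVP in the gas phase (between the molecules of the two sides, each as the data set optimised it on its own). For the way back it gives a 57.1 kcal/mol reverse barrier in electronic energy at B3LYP-D3/TZVP in the gas phase (above the product as the data set optimised it on its own).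

Now the verdicts, item by item. On the barrier: the blind forecast of 34.0 kcal/mol for the barrier in electronic energy at B3LYP-D3/TZVP in the gas phase (above the separate reactants, each as the data set optimised it on its own) lies 5.4 kcal/mol over the calculated value. On the new carbon-carbon bond: the blind forecast of 2.20 Å for C5-C2 at the transition state is 0.07 Å longer than the calculated value and counts as a hit. On the bond from nitrogen to hydrogen: the forecast of 1.25 Å for N9-H9 is 0.03 Å longer than the calculated value and counts as a hit. On the position of the saddle point: the blind forecast that the transition state would be central holds: the saddle point is central.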